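`F[C:2]([CH:1]=[CH2:8])=[CH2:6].C[C:7]([N+](=O)[O-])=[CH2:5]`

What does the group on C2 of a diene do to the height of the climb when the partner stays the same nitroalkene throughout?

The shared event is easy to read off the drawings. Take the fluoro member as the model: `F[C:2]([CH:1]=[CH2:8])=[CH2:6].C[C:7]([N+](=O)[O-])=[CH2:5]>>C[C@@:7]1([N+](=O)[O-])[CH2:6][C:2](F)=[CH:1][CH2:8][CH2:5]1`. The diene `F[C:2]([CH:1]=[CH2:8])=[CH2:6]` has four carbons in a row, C8, C1, C2 and C6, with methylene groups at both ends. The alkene `C[C:7]([N+](=O)[O-])=[CH2:5]` has a methylene carbon, C5, and a carbon, C7, that bears both a methyl group and the nitro group. Two bonds form: C8-C5 is a new bond and C6-C7 is a new bond. Inside the diene, C1-C2 rises to a double bond, while C8-C1 drops to a single bond and C2-C6 drops to a single bond. In the alkene, C5-C7 drops to a single bond. The reacting atoms form a ring of six atoms at the transition state, and the product `C[C@]1([N+](=O)[O-])CCC=C(F)C1` is a cyclohexene with a carbon that carries four different groups.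

What differs is the group on C2 and nothing besides. The six dienes are `[CH2:8]=[CH:1][C:2](=[CH2:6])F`, `[CH2:8]=[CH:1][C:2](=[CH2:6])C`, `[CH2:8]=[CH:1][C:2](=[CH2:6])C(F)(F)F`, `[CH2:8]=[CH:1][C:2](=[CH2:6])C#N`, `[CH2:8]=[CH:1][C:2](=[CH2:6])Br` and `[CH2:8]=[CH:1][C:2](=[CH2:6])Cl`. C2 is an inner carbon of the diene. It makes neither of the new bonds itself, but it is the direct neighbour of C6, the end that joins to the nitro-bearing C7. The other end, C8, is two bonds away from the varied group. As drawn, the members fall into two families. Three carry a halogen directly on C2: fluoro, chloro and bromo. Three carry a carbon atom on C2: methyl, trifluoromethyl and cyano. In every product the varied group ends up on the ring double bond, next to the methylene C6.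

How high is the climb in each case? A word on conventions comes before any energy: unless something else is named, an energy here is an electronic energy at ωB97M-V/def2-TZVP on geometries from B3LYP-D3(BJ)/def2-SVP in the gas phase, and a barrier is counted from the separated molecules. The members are compared by their exo transition states, and the endo ones are left out. Going through neighbours in turn, the barrier in electronic energy above the separated molecules at ωB97M-V/def2-TZVP//B3LYP-D3(BJ)/def2-SVP in the gas phase for the fluoro member, 19.0 kcal/mol, and that for the methyl member, 18.3 kcal/mol, are about the same. Swapping the three hydrogens of the methyl group for fluorine is the next change to look at, and here the barrier in electronic energy above the separated molecules at ωB97M-V/def2-TZVP//B3LYP-D3(BJ)/def2-SVP in the gas phase for the methyl member, 18.3 kcal/mol, is higher than that for the trifluoromethyl member, 16.0 kcal/mol. Staying with carbon-bound groups, the barrier in electronic energy above the separated molecules at ωB97M-V/def2-TZVP//B3LYP-D3(BJ)/def2-SVP in the gas phase for the trifluoromethyl member, 16.0 kcal/mol, is lower than that for the cyano member, 17.6 kcal/mol. Crossing over to the halogens, the barrier in electronic energy above the separated molecules at ωB97M-V/def2-TZVP//B3LYP-D3(BJ)/def2-SVP in the gas phase for the cyano member, 17.6 kcal/mol, and that for the bromo member, 17.6 kcal/mol, are about the same. For the last pair of halogens, the barrier in electronic energy above the separated molecules at ωB97M-V/def2-TZVP//B3LYP-D3(BJ)/def2-SVP in the gas phase for the bromo member, 17.6 kcal/mol, and that for the chloro member, 17.9 kcal/mol, are about the same. Over all six, the calculation leaves a range of 3.0 kcal/mol between the lowest and the highest value of the barrier in electronic energy above the separated molecules at ωB97M-V/def2-TZVP//B3LYP-D3(BJ)/def2-SVP in the gas phase in the series.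

How do the two new bonds look at the saddle point? In the fluoro case, C8-C5 at the transition state of the fluoro member, 2.09 Å, is shorter than C6-C7, 2.47 Å. The cyano member gives another pair of distances: C6-C7 at the transition state of the cyano member, 2.41 Å, is longer than C8-C5, 2.17 Å. Distances are one measure, bond orders another, and for those by bond order is meant the Wiberg bond order in the IAO basis, by charge the IAO charge, at B3LYP-D3(BJ)/def2-SVP. By that measure, C8-C5 is further along than C6-C7 at the transition state of the fluoro member. As for the place of the saddle point along the path, the transition state is early in all six members.

Which other quantity changes from member to member along with the barrier? Now the reaction energies. The optimised structures of both sides give the following order: in rising order of the reaction energy in electronic energy between the separate, relaxed molecules of the two sides at ωB97M-V/def2-TZVP//B3LYP-D3(BJ)/def2-SVP in the gas phase: the trifluoromethyl member, -52.6 kcal/mol; the cyano member, -50.8 kcal/mol, and the bromo member, -50.7 kcal/mol, and the chloro member, -50.5 kcal/mol, and the methyl member, -50.5 kcal/mol, about the same; the fluoro member, -49.4 kcal/mol. Does the reaction energy go along with the barrier here?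

Among the six members, in every pair that differs in both, the lower barrier in electronic energy above the separated molecules at ωB97M-V/def2-TZVP//B3LYP-D3(BJ)/def2-SVP in the gas phase goes with the lower reaction energy between the separate, relaxed molecules of the two sides.

Next comes the atom that sits beside the varied group. C6 is the diene end bonded to C2, and its charge at the saddle point can be set out member by member. The halogen family shows C6 with a charge of -0.31 e at the transition state of the fluoro member, C6 with a charge of -0.27 e at the transition state of the chloro member and C6 with a charge of -0.26 e at the transition state of the bromo member. The carbon-bound family has C6 with a charge of -0.26 e at the transition state of the methyl member, C6 with a charge of -0.24 e at the transition state of the trifluoromethyl member and C6 with a charge of -0.23 e at the transition state of the cyano member. Does the charge on C6 go along with the barrier?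

Among the six members, in every pair that differs in both, the lower barrier in electronic energy above the separated molecules at ωB97M-V/def2-TZVP//B3LYP-D3(BJ)/def2-SVP in the gas phase goes with the less negative charge on C6 at the transition state; in three further pairs the barrier differs though that charge does not.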